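The groups beside the moving bond come first, and the drawings supply them: `O(c1c(cccc1Cl)Cl)c1[n:2][n:8](-[c:4]2[c:7](F)cc(C(=O)O)c[cH:1]2)[c:3]2[cH:6]cccc21`, case A, and `c1cc[cH:15][c:11]2[n:13]([n:16]c(c21)OC1CCNCC1)-[c:12]1[c:17]([F:14])ccc[c:9]1[OH:10]`, case B. A neural network potential named OrbMol v2 yielded both geometries and energies. Reading outward from the moving bond, each ring presents a pair of neighbours. Around N8-C4 of case A, C7 bears a fluorine, C1 bears a hydrogen, C3 belongs to a fused ring and N2 is bare. Around N13-C12 of case B, N16 is bare, C11 belongs to a fused ring, C9 bears a hydroxy group and C17 bears a fluorine.

Both molecules join a ring nitrogen of a fused unit, a benzene ring sharing an edge with an azole ring, to a carbon of a separate benzene ring. On the fused side, the neighbours are alike in kind: a ring-fusion carbon and a bare nitrogen. On the aryl side, each ring carries a fluorine at one neighbouring position. The difference at the moving part is the remaining neighbour, where C1 holds a hydrogen and C9 holds a hydroxy group. In each the step is the passage of two linked aromatic rings through one plane. Every bond stays in place, and start and end are drawn alike; the aryl ring swings its neighbours past those of the fused unit.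

Case A goes first, and its edges are taken in turn. Going through the plane brings C3 of case A past C1 and N2 past C7. The angle between the two ring planes of case A goes from about 50° in the first minimum to 0° at the transition state and to about 50° in the second minimum. H6 sits on the benzene ring of the fused unit, next to C3, and H1 sits on C1. On the edge where C3 of case A faces C1, the closest contact at the saddle point is H6···H1 at 1.75 Å. The potential was built to copy ωB97M-V/def2-TZVPD.

Case B follows the same path, with its hydroxy group on the edge that meets the fused unit. At the saddle point C11 of case B faces C9 and N16 faces C17. The twist of one ring against the other of case B is about 65° in the first minimum, 1° at the transition state and about 65° in the second minimum. The dihedral angle C11-N13-C12-C17 of case B is -179° at the saddle point. H15 sits on the benzene ring of the fused unit, next to C11, and O10 is the hydroxy oxygen on C9. Where C11 of case B passes C9, the nearest approach is H15···O10 at 1.99 Å. F14 is the fluorine on C17. Where N16 of case B passes C17, N16···F14 closes to 2.45 Å in the transition structure. N13-C12 of case B reads 1.43 Å in the transition structure, against 1.40 Å in the first minimum and 1.40 Å in the second minimum. The angle N13-C12-C9 of case B moves from 121° through 125° at the transition state to 121°.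

What does each turn cost? Values are gas-phase electronic energy, measured from the starting minimum. The turn requires a 5.4 kcal/mol barrier for case A and a barrier of 15.4 kcal/mol for case B. A single starting conformer stands behind each barrier. End minus start of case A comes to 0.0 kcal/mol, and the two count as level. A single saddle point was computed for each molecule, and more may exist. The end minus the start of case B is 0.2 kcal/mol, too little to call one the lower. From case A to case B the barrier goes up by 10.0 kcal/mol. Away from the moving part, case A carries a carboxylic acid on its aryl ring and a dichlorophenoxy group on the azole carbon, and case B carries a piperidinyloxy group on the matching carbon. These molecules differ in more than the groups beside the axis.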